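Which bonds change in the step `C=C[C:9](=O)[O:5][CH:3](C)[O:1]O>>C[CH:3]=[O:5].C=C[C:9](=O)[O:1]O`, where does its barrier stand among the steps of its class, and what does that say for a next step?

C9-O1 forms, C9-O5 and C3-O1 break, and C3-O5 rises to a double bond. The steps of its class are taken from two public data sets and computed anew: those in which the same pattern of bonds between the same elements forms, breaks and changes in order.

The single reactant is the hydroperoxyethyl ester of propenoic acid, and O5 is the ester oxygen that joins its two parts. C9 is the carbonyl carbon of the ester group. Besides O5 and its carbonyl oxygen, C9 carries an ethenyl group, whose carbon-carbon double bond stands unchanged through the step. C3 is a saturated carbon with four different substituents: O5, O1, a methyl group and one hydrogen. C3 therefore bears two oxygens on the reactant side. O1 belongs to the hydroperoxy group: it is bonded to C3 and to a second oxygen, and that second oxygen carries the hydroxyl hydrogen. The oxygen-oxygen bond is untouched, and no hydrogen atom changes its partner in this step. One molecule stands on the left of the arrow and two stand on the right.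

At the saddle point, C9, O5, C3 and O1 form a ring of four atoms, and each of the four changing bonds joins two of these atoms.

One product is acetaldehyde, `C[CH:3]=[O:5]`, in which C3 now bears O5 as a carbonyl oxygen. The other is the peroxy acid of propenoic acid, `C=C[C:9](=O)[O:1]O`, in which C9 now bears O1, with the hydroperoxy group intact on the acyl carbon.

Electronic energies in the gas phase, barriers from the minimum at the reactant end of the path; both levels on geometries from B3LYP-D3(BJ)/def2-SVP. -0.8 kcal/mol: by so much this step's barrier moves from B3LYP/def2-SVP, 54.4 kcal/mol, to B3LYP-D3(BJ)/def2-SVP, 53.6 kcal/mol. Its class, 112 steps computed alike, has a median of -0.7 kcal/mol for that change, with eight of ten from -1.5 kcal/mol to -0.1 kcal/mol: this step lies inside that span. A next step of this class computed alike: its barrier at B3LYP/def2-SVP plus the class's median, give or take 0.8 kcal/mol, is what to expect at B3LYP-D3(BJ)/def2-SVP: it held in eight of ten or more of these steps. For this step the sum is 53.7 kcal/mol and the barrier at B3LYP-D3(BJ)/def2-SVP 53.6 kcal/mol: 0.1 kcal/mol apart, within the allowance; without the median added the miss is 0.8 kcal/mol; this step is itself among the 112 steps counted.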